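A forecaster approaching this case could see the two sides of the reaction, the bonds that change, the level of theory and the medium. It could see no number from the calculation. The drawing alone gives no distance at the saddle point, no barrier and no timing between two bonds.

The reaction as drawn is `C[Si](C)(C)[C:6]1=[CH:9][C@H:8]2[C:5](=O)[O:1][C@@H:3]1[CH:7]=[CH:2]2>>C[Si](C)(C)[c:6]1[cH:9][cH:8][cH:2][cH:7][cH:3]1.O=[C:5]=[O:1]`.

The step drawn here, read from left to right, is a retro-Diels-Alder loss of carbon dioxide from the bicyclic adduct of a 2-pyrone and an alkyne.

The reactant is a six-membered carbon ring spanned by a two-atom bridge. That bridge runs from C3 through O1 and C5 to C8, and C5 also carries a carbonyl oxygen. Double bonds join C6 to C9 and C7 to C2, and the trimethylsilyl group stands on C6. C3 and C8 each stand between the two double bonds of the ring. Two bonds break, C8-C5 and C3-O1. The product side shows a benzene ring that keeps the trimethylsilyl group, beside the small molecule that holds C5 and O1.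

From these structures alone a forecast could be built. The forecaster reasoned that a bicyclic reactant going to a benzene ring and carbon dioxide should release a great deal of energy. It concluded that the transition state should lie early. The forecaster judged C3-O1 to be the weaker of the two breaking bonds. It expected that bond to be clearly more advanced at the transition state, with C8-C5 lagging. It reasoned that O1 could take on carboxylate character and that C3 could delocalize developing positive character. The forecaster guessed a distance for each of the two bonds along these lines. The forecaster reasoned that stabilization developing in the new ring should offset much of the cost of stretching two single bonds. From this the forecaster inferred a value for the barrier.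

The computed path has a saddle point with a single imaginary frequency of 575i cm-1. The path runs in one stage. The distances come next, one bond at a time. For the carbon-carbon bond the optimised structures show C8-C5 measuring 1.55 Å at the reactant end of the path, then C8-C5 measuring 1.75 Å at the transition state. The forecast of 2.25 Å for C8-C5 was 0.50 Å too long. The carbon-oxygen bond appears with C3-O1 measuring 1.47 Å at the reactant end of the path, then C3-O1 measuring 1.93 Å at the transition state. The forecast of 2.05 Å for C3-O1 was 0.12 Å too long, which counts as a hit. The motion across the saddle point divides between the two: C8-C5 makes up 46% of the stretching of the two breaking bonds in the imaginary mode, and C3-O1 makes up 54% of the stretching of the two breaking bonds in the imaginary mode.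

How far has each bond come? The bond orders are of Wiberg's kind, in the IAO basis and the charges are IAO charges, at B3LYP-D3(BJ)/def2-SVP. The saddle point has a C8-C5 bond order of 0.65 at the transition state and a C3-O1 bond order of 0.45. The two double bonds of the ring show a C9-C6 bond order of 1.69 and a C2-C7 bond order of 1.71. The ring bonds at C8 show a C8-C9 bond order of 1.10 and a C8-C2 bond order of 1.10, and those at C3 show a C6-C3 bond order of 1.15 and a C3-C7 bond order of 1.17. The departing bridge carries an O1-C5 bond order of 1.41.

For the two breaking bonds, C8-C5 has covered 29% of the way to its product bond order, and C3-O1 has covered 50% of the way to its product bond order. At the transition state, C3-O1 is further along than C8-C5. The calculation assigns a synchronicity of 0.73 at the transition state. On average the two breaking bonds stand at 39% of their change in bond order at the transition state. The blind forecast that the transition state would be early holds: this is an early transition state.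

What remains is the energy of the step, and this discussion keeps to this one path and its two ends. What follows is electronic energy at ωB97M-V/def2-TZVP on geometries from B3LYP-D3(BJ)/def2-SVP in the gas phase wherever nothing else is named, with each barrier counted from the reactant at its lowest located minimum. Between the two sides the calculation places a -41.2 kcal/mol reaction energy in electronic energy between the separate, relaxed molecules of the two sides at ωB97M-V/def2-TZVP//B3LYP-D3(BJ)/def2-SVP in the gas phase. The climb to the saddle point comes out as a barrier of 19.4 kcal/mol in electronic energy above the reactant at its lowest located minimum at ωB97M-V/def2-TZVP//B3LYP-D3(BJ)/def2-SVP in the gas phase. The blind forecast of 27.0 kcal/mol for the barrier in electronic energy above the reactant at its lowest located minimum at ωB97M-V/def2-TZVP//B3LYP-D3(BJ)/def2-SVP in the gas phase was 7.6 kcal/mol too high.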